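What separates the two computed barriers of the step `C=C(O)[N+:7](C)([O-:2])[CH3:4]>>C=C(O)[N:7](C)[O:2][CH3:4]`, does this step go with its class, and what is to be allowed for on a next step of that class? In the reactant, N7 is the positively charged nitrogen of an amine oxide: it bears O2, which carries the negative charge, the methyl carbon C4, a second methyl group, and a vinyl carbon that holds a hydroxyl group and a terminal methylene. The class of this step gathers steps that start from one molecule, drawn from a public data set and recomputed alike, in each of which, as here, a carbon-oxygen bond forms and a carbon-nitrogen bond breaks. The sorting looks at the changing bonds and at which of them share an atom, at nothing beyond in the molecule; the members hold up to 10 non-hydrogen atoms. The reactant `C=C(O)[N+:7](C)([CH3:4])[O-:2]` is neutral overall, with its two formal charges on the neighbouring atoms N7 and O2. C4 holds three hydrogens and is bonded to N7; O2 has N7 as its one bonded partner. The two bonds that change share C4: the C4-N7 bond breaks and the C4-O2 bond forms, and the methyl group passes from N7 to the neighbouring O2. The product `C=C(O)[N:7](C)[O:2][CH3:4]` has the new C4-O2 bond: O2 now bears the methyl group and no formal charge, and N7, also uncharged, has three bonds, to the vinyl carbon, the second methyl group and O2. Geometries from B3LYP-D3(BJ)/def2-SVP; on them electronic energies in the gas phase, barriers from the minimum at the reactant end of the path. 55.8 kcal/mol at B3LYP-D3(BJ)/def2-SVP, 58.7 kcal/mol at ωB97M-V/def2-TZVP: this step's barrier moves by +2.9 kcal/mol between the two. In its class, 145 steps computed alike, the same change comes to +0.6 kcal/mol in the median and to between -2.4 kcal/mol and +2.8 kcal/mol in eight of ten: this step lies over the upper end of that span. A median move of +0.6 kcal/mol is less than the scatter around it: the allowance counts for more than the median; what carries over to a next step computed alike is the barrier at B3LYP-D3(BJ)/def2-SVP plus the class's median, with an allowance of 3.0 kcal/mol, as an estimate of the barrier at ωB97M-V/def2-TZVP: it held in eight of ten or more of these steps. With nothing added this step's barrier at B3LYP-D3(BJ)/def2-SVP lies 2.9 kcal/mol from the one at ωB97M-V/def2-TZVP; the class's median brings it to 56.4 kcal/mol, which is 2.3 kcal/mol off: within the allowance; that allowance is the span's longer side from the median: a step can lie beyond the end nearer the median and within the allowance. This step is itself among the 145 steps counted.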